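`CO[CH:1]=[C:7]=O.C[C:9](C)=[C:2]=O`

Two new bonds have to be made, C1-C2 and C7-C9, and no bond breaks. C1-C7 drops to a single bond. C9-C2 drops to a single bond.

Which atoms carry what at the start? In `CO[CH:1]=[C:7]=O`, C1 bears the methoxy group and one hydrogen and is double-bonded to C7, which holds a carbonyl oxygen. In `C[C:9](C)=[C:2]=O`, C9 bears two methyl groups and is double-bonded to C2, which also holds a carbonyl oxygen. Each new bond joins a carbon of one molecule to a carbon of the other: C1 meets the carbonyl carbon C2, and C7, a carbonyl carbon too, meets C9.

What ring do these bonds close? C1 is bonded to C2, C2 to C9, C9 to C7 and C7 to C1, so `CO[CH:1]1[C:7](=O)[C:9](C)(C)[C:2]1=O` has a four-membered ring. Its carbonyl groups stand on C2 and C7, opposite each other across the ring, with the methoxy group on C1 and both methyl groups on C9.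

The step drawn here, read from left to right, is a [2+2] cycloaddition of two ketenes to a cyclobutane-1,3-dione.

How high is the barrier to this ring, and how far does that number differ from level to level? The saddle point and the minima on both sides were optimised at B3LYP-D3(BJ)/def2-SVP in the gas phase, and each further level is a single point on those geometries. The level is B3LYP-D3(BJ)/def2-SVP in the gas phase and the energies are given in electronic energy, unless something else is named; a barrier is counted from the separated molecules. For the geometry's own level, the calculation finds a barrier in electronic energy above the separated molecules at B3LYP-D3(BJ)/def2-SVP in the gas phase that comes to 12.9 kcal/mol.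

What do the single points give for the same saddle point? The first of them yields a barrier in electronic energy above the separated molecules at M06-2X/6-31G(d)//B3LYP-D3(BJ)/def2-SVP in the gas phase that comes to 14.7 kcal/mol. The second, with another basis set, yields a barrier in electronic energy above the separated molecules at M06-2X/6-311+G(d,p)//B3LYP-D3(BJ)/def2-SVP in the gas phase that comes to 16.0 kcal/mol. The third, with another functional and another basis set, comes out with a barrier in electronic energy above the separated molecules at ωB97M-V/def2-TZVP//B3LYP-D3(BJ)/def2-SVP in the gas phase that comes to 17.5 kcal/mol.

And what separates the two ketenes from the finished ring? Here the calculation has a reaction energy in electronic energy between the separate, relaxed molecules of the two sides at B3LYP-D3(BJ)/def2-SVP in the gas phase that comes to -35.9 kcal/mol. The first single point gives a reaction energy in electronic energy between the separate, relaxed molecules of the two sides at M06-2X/6-31G(d)//B3LYP-D3(BJ)/def2-SVP in the gas phase that comes to -39.5 kcal/mol. The second gives a reaction energy in electronic energy between the separate, relaxed molecules of the two sides at M06-2X/6-311+G(d,p)//B3LYP-D3(BJ)/def2-SVP in the gas phase that comes to -35.7 kcal/mol. The third gives a reaction energy in electronic energy between the separate, relaxed molecules of the two sides at ωB97M-V/def2-TZVP//B3LYP-D3(BJ)/def2-SVP in the gas phase that comes to -36.8 kcal/mol.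

What does each single point then do to the barrier, set against the level of the geometry? In electronic energy in the gas phase, the change from B3LYP-D3(BJ)/def2-SVP to M06-2X/6-31G(d)//B3LYP-D3(BJ)/def2-SVP raises the barrier, counted from the separated molecules, by 1.8 kcal/mol. For the second single point, in electronic energy in the gas phase, the change from B3LYP-D3(BJ)/def2-SVP to M06-2X/6-311+G(d,p)//B3LYP-D3(BJ)/def2-SVP raises the barrier, counted from the separated molecules, by 3.1 kcal/mol. For the third, in electronic energy in the gas phase, the change from B3LYP-D3(BJ)/def2-SVP to ωB97M-V/def2-TZVP//B3LYP-D3(BJ)/def2-SVP raises the barrier, counted from the separated molecules, by 4.6 kcal/mol.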